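How far apart do the two kinds of calculation put the barrier of this step, `O=[C:2](O[CH2:4][CH:3]=O)[OH:1]>>O=[C:2]1O[CH2:4]1.O=[CH:3][OH:1]`?

Let us begin with the bonds: C4-C2 and C3-O1 have to be made, and C4-C3 and C2-O1 have to be broken. In this step, as in every member of its class, a carbon-carbon bond forms, a carbon-oxygen bond forms, a carbon-carbon bond breaks and a carbon-oxygen bond breaks; the members are steps that start from one molecule, all from two public data sets and recomputed here. The sorting looks at the changing bonds and at which of them share an atom, at nothing beyond in the molecule; the members hold up to 10 non-hydrogen atoms.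

The reactant is a single open-chain molecule with a carbonyl group at each end, and it is a monoester of carbonic acid. C2 carries a doubly bonded oxygen, the hydroxyl oxygen O1 and a bridging oxygen that links it to C4. O1 bears one hydrogen. C4 is a methylene carbon, bonded to that bridging oxygen and to C3. C3 is an aldehyde carbon, with a doubly bonded oxygen and one hydrogen. At the saddle point the reacting atoms C2, O1, C3 and C4 form a ring of four atoms. One molecule gives two. The new C4-C2 bond closes a ring of three atoms, made up of C2, C4 and the bridging oxygen, in the alpha-lactone `O=[C:2]1[CH2:4]O1`. The new C3-O1 bond gives C3 the hydroxyl group that C2 carried, and C3 is now the carbon of formic acid, `O=CO`.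

On geometries from B3LYP-D3(BJ)/def2-SVP throughout: electronic energies in the gas phase, with barriers from the minimum at the reactant end of the path. 96.2 kcal/mol at B3LYP/def2-SVP, 95.6 kcal/mol at B3LYP-D3(BJ)/def2-SVP: this step's barrier moves by -0.6 kcal/mol between the two. Among the 95 steps of its class computed alike the median move is -0.6 kcal/mol; between -1.2 kcal/mol and 0.0 kcal/mol lie eight of ten: this step lies inside that span. For a next step computed alike expect the barrier at B3LYP-D3(BJ)/def2-SVP within 0.6 kcal/mol of its barrier at B3LYP/def2-SVP plus the class's median: the sum lay that near in eight of ten or more of the steps counted. If nothing is added, this step's barrier at B3LYP/def2-SVP is 0.6 kcal/mol off the one at B3LYP-D3(BJ)/def2-SVP; adding the median gives 95.6 kcal/mol and leaves 0.0 kcal/mol: within the allowance. This step is one of the 95 steps counted.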